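`C[N+:6](C)([O-:1])[CH2:2][C:9]#[C:3]C1OCCO1`

What does exchanging one five-membered ring for another on C3 do to this rearrangement? The 1,3-dioxolan-2-yl member is drawn as `C[N+:6](C)([O-:1])[CH2:2][C:9]#[C:3]C1OCCO1>>C[N:6](C)[O:1][C:3](C1OCCO1)=[C:9]=[CH2:2]`, and the cyclopentyl member as `C[N+:6](C)([O-:1])[CH2:2][C:9]#[C:3]C1CCCC1>>C[N:6](C)[O:1][C:3](C1CCCC1)=[C:9]=[CH2:2]`. In both reactants, N6 carries a positive formal charge and O1 a negative one. N6 is bonded to the methylene carbon C2, and C2 is bonded to C9, the alkyne partner of C3. As drawn, C3-O1 forms and C2-N6 breaks. C3-C9 is triple in the reactant and double in the product, and C9-C2 gains double-bond character. The product is an allene in which O1 stays bonded to N6.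

The varied group stands directly on C3, an atom that gains a bond in this step. Each group joins C3 through a ring carbon. In the 1,3-dioxolan-2-yl member that carbon bears two ring oxygens, and in the cyclopentyl member the ring is all carbon.

This leaves several open questions. How high is the barrier in each member? How long is C3-O1 at each transition state, and what of C2-N6, two bonds away from the group? How far has each bond come, and where does the step end?

For the energies, here the level is ωB97M-V/def2-TZVP//B3LYP-D3(BJ)/def2-SVP in the gas phase, energies are told in electronic energy and a barrier is measured from the reactant at its lowest located minimum, save where something else is named. Turning to the barrier, from the cyclopentyl member to the 1,3-dioxolan-2-yl member the barrier in electronic energy above the reactant at its lowest located minimum at ωB97M-V/def2-TZVP//B3LYP-D3(BJ)/def2-SVP in the gas phase goes down by 1.8 kcal/mol, from 22.5 kcal/mol to 20.7 kcal/mol.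

The saddle points come next, starting at the carbon that carries the group. There, C3-O1 at the transition state of the cyclopentyl member, 2.19 Å, is longer than that bond at the transition state of the 1,3-dioxolan-2-yl member, 2.15 Å. The bond to ask about next is the one being lost at C2. The optimised structures have lengths of 2.19 Å for C3-O1 and 2.00 Å for C2-N6 at the transition state of the cyclopentyl member, and lengths of 2.15 Å for C3-O1 and 2.03 Å for C2-N6 at the transition state of the 1,3-dioxolan-2-yl member.

How far each bond has travelled needs a measure of its own, and the bond orders are of Wiberg's kind, in the IAO basis, at B3LYP-D3(BJ)/def2-SVP. On that measure, and on the distance at C2, the two members are about the same in the C2-N6 distance, the mean share of their change in bond order that the two forming and breaking bonds have made and the synchronicity, all at the transition state. Within each member the two bonds can also be set against one another. In the cyclopentyl case, C2-N6 is further along than C3-O1 at the transition state of the cyclopentyl member. Likewise, C2-N6 is further along than C3-O1 at the transition state of the 1,3-dioxolan-2-yl member. Placed along the whole path, the transition state is early in both members.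

Where does the step end? For the two allene products, the reaction energy in electronic energy between the reactant and the product, each at its lowest located minimum at ωB97M-V/def2-TZVP//B3LYP-D3(BJ)/def2-SVP in the gas phase for the cyclopentyl member, -13.4 kcal/mol, is higher than that for the 1,3-dioxolan-2-yl member, -16.6 kcal/mol.

Returning to the barrier, the barrier in electronic energy above the reactant at its lowest located minimum at B3LYP-D3(BJ)/def2-SVP in the gas phase for the cyclopentyl member, 13.1 kcal/mol, is higher than that for the 1,3-dioxolan-2-yl member, 11.4 kcal/mol.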